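`CC[C@:8]1(C(F)(F)F)[CH2:7][C:3](=O)[O:1]1>>CC[C:8](C(F)(F)F)=[CH2:7].O=[C:3]=[O:1]`

`CC[C@@:8]1(c2cc(F)cc(F)c2)[CH2:7][C:3](=O)[O:1]1>>CC[C:8](c1cc(F)cc(F)c1)=[CH2:7].O=[C:3]=[O:1]`

One class holds both reactions shown: taken from left to right as drawn, either one is a loss of carbon dioxide from a beta-lactone ([2+2] cycloreversion to an alkene).

Both reactions share one core: a four-membered ring of C8, C7, C3 and O1, in which C3 carries a carbonyl oxygen outside the ring and C8 carries an ethyl group. The left-hand side of each reaction holds this beta-lactone as a single molecule, with C7 as the methylene carbon of the ring and C8 bound to O1, C7, the ethyl group and one further group. The right-hand side holds two molecules: carbon dioxide, made up of C3, O1 and the carbonyl oxygen, and an alkene built on C7 and C8. Two ring bonds are gone on that side, C7-C3 and C8-O1, and the ring is gone with them. C7-C8 rises to a double bond, and O1-C3 rises to a double bond. No bond joins a pair of atoms that was unbonded on the left-hand side. The one group that differs between the members is the further group on C8. In the trifluoromethyl member it is a trifluoromethyl group, bound to C8 through its carbon. In the 3,5-difluorophenyl member it is a phenyl ring bound to C8 through one ring carbon, with a fluorine atom at each of its two meta positions. On both sides of both reactions this group stands directly on C8, an atom whose bonds change, and none of its own bonds are among those that change.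

Gas phase and electronic energy are common to the four reaction energies; reaction energies are ranked with their signs, the more negative being the lower, and not ranked at 1.0 kcal/mol or less apart; a reaction energy is, for both members, the difference between the separate, relaxed molecules of the two sides, left-hand side subtracted from right-hand side; reactants and products keep the structures optimised at B3LYP-D3(BJ)/def2-SVP, at whichever level their energy is computed. Taken at B3LYP-D3(BJ)/def2-SVP, the reaction energy is -8.7 kcal/mol in the trifluoromethyl member's case and -7.7 kcal/mol in the 3,5-difluorophenyl member's: too close to call, the difference being 1.0 kcal/mol. At B3LYP-D3(BJ)/def2-TZVP the trifluoromethyl member shows a reaction energy of -15.3 kcal/mol, the 3,5-difluorophenyl member one of -13.8 kcal/mol; the trifluoromethyl member's reaction energy is the lower of the two, by 1.5 kcal/mol. The 3,5-difluorophenyl member's reaction energy less the trifluoromethyl member's equals the energy of an exchange on paper, in which the 3,5-difluorophenyl member's reaction runs forwards and the trifluoromethyl member's backwards. Between B3LYP-D3(BJ)/def2-SVP and B3LYP-D3(BJ)/def2-TZVP the shifts in reaction energy are -6.6 kcal/mol for the trifluoromethyl member, -6.1 kcal/mol for the 3,5-difluorophenyl member: the difference goes from +1.0 kcal/mol to +1.5 kcal/mol, a change of 0.5 kcal/mol. For 196 counted pairs from 106 reactions of the class, a pair's difference changes by a median of 0.3 kcal/mol, against 5.7 kcal/mol for a reaction energy alone, both as sizes; in eight pairs out of ten the change is 0.6 kcal/mol or less; a lower member is named at B3LYP-D3(BJ)/def2-SVP in 140 pairs; at B3LYP-D3(BJ)/def2-TZVP that member stays lower in 133, gives way in none, and the call is too close in 7; this pair is one of the pairs counted for the class. If a pair is a new one of this class, the difference at B3LYP-D3(BJ)/def2-TZVP can be put equal to the one at B3LYP-D3(BJ)/def2-SVP, a rule that is off by 0.6 kcal/mol or less eight times out of ten; of the 140 ranked pairs the ranking survives in 133; single reaction energies are shifted at least twice as much, 5.7 kcal/mol against 0.3 kcal/mol in the median; whether either level is right in itself, these counts do not say. For this pair the rule is off by 0.5 kcal/mol, a miss within the 0.6 kcal/mol that covers eight pairs in ten; no ranking can be given at B3LYP-D3(BJ)/def2-SVP; at B3LYP-D3(BJ)/def2-TZVP the trifluoromethyl member is the lower.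

How often such an estimate holds was counted on some computed cases of the class; for further cases it may hold less often.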